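Student: How high is the barrier of this step, and how far does the number differ from one level of theory to another?

Tutor: Let us start with the drawing: `C[C:2](=[CH2:11])/[CH:10]=[CH:1]\[CH:6]=[CH:9]/[C:8](F)=[CH2:7]>>C/[C:2]1=[CH:10]/[CH:1]=[CH:6]\[CH:9]=[C:8](\F)[CH2:7][CH2:11]1`. A methyl group sits on C2, and C2 carries the methylene end C11. A fluorine sits on C8, and C8 carries the methylene end C7. C11-C7 forms, so the product carries a ring of eight carbon atoms. Along the chain, C2-C10, C1-C6 and C9-C8 each rise to a double bond, while C11-C2, C10-C1, C6-C9 and C8-C7 each drop to a single bond.

As drawn, from left to right, this step is an 8 pi electrocyclic ring closure of an octatetraene. The barrier is counted from the lowest conformer of the tetraene; the reactant end of the computed path is a coiled form of the chain that lies above that conformer, so a height counted from that end is smaller and is not the barrier of the reaction.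

The saddle point and the minima on both sides were optimised at B3LYP-D3(BJ)/def2-SVP, and every other level is a single point on those structures. What height does the barrier have at the level of the geometries, and what reaction energy goes with it? Energies are given in electronic energy at B3LYP-D3(BJ)/def2-SVP in the gas phase and a barrier is counted from the reactant at its lowest located minimum, unless something else is named. The calculation finds a 10.5 kcal/mol barrier above the reactant at its lowest located minimum, in electronic energy at B3LYP-D3(BJ)/def2-SVP in the gas phase. Beside it stands a reaction energy of -17.3 kcal/mol between the reactant and the product, each at its lowest located minimum, in electronic energy at B3LYP-D3(BJ)/def2-SVP in the gas phase.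

What do other levels make of these structures? Begin with M06-2X/6-31G(d). This single point brings a 12.2 kcal/mol barrier above the reactant at its lowest located minimum, in electronic energy at M06-2X/6-31G(d)//B3LYP-D3(BJ)/def2-SVP in the gas phase. With it comes a reaction energy of -21.8 kcal/mol between the reactant and the product, each at its lowest located minimum, in electronic energy at M06-2X/6-31G(d)//B3LYP-D3(BJ)/def2-SVP in the gas phase. Going from B3LYP-D3(BJ)/def2-SVP to M06-2X/6-31G(d)//B3LYP-D3(BJ)/def2-SVP, in electronic energy in the gas phase, raises the barrier, counted from the reactant at its lowest located minimum, by 1.7 kcal/mol.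

Now take ωB97X-D/def2-SVP, which has the basis set of the geometry level. Its single point comes to an 11.6 kcal/mol barrier above the reactant at its lowest located minimum, in electronic energy at ωB97X-D/def2-SVP//B3LYP-D3(BJ)/def2-SVP in the gas phase. Alongside stands a reaction energy of -23.9 kcal/mol between the reactant and the product, each at its lowest located minimum, in electronic energy at ωB97X-D/def2-SVP//B3LYP-D3(BJ)/def2-SVP in the gas phase. Going from B3LYP-D3(BJ)/def2-SVP to ωB97X-D/def2-SVP//B3LYP-D3(BJ)/def2-SVP, in electronic energy in the gas phase, raises the barrier, counted from the reactant at its lowest located minimum, by 1.1 kcal/mol.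

What happens with another basis set under the same name? At ωB97X-D/def2-TZVP, the calculation arrives at a 12.4 kcal/mol barrier above the reactant at its lowest located minimum, in electronic energy at ωB97X-D/def2-TZVP//B3LYP-D3(BJ)/def2-SVP in the gas phase. The other end of the step lies at a reaction energy of -20.9 kcal/mol between the reactant and the product, each at its lowest located minimum, in electronic energy at ωB97X-D/def2-TZVP//B3LYP-D3(BJ)/def2-SVP in the gas phase. Going from B3LYP-D3(BJ)/def2-SVP to ωB97X-D/def2-TZVP//B3LYP-D3(BJ)/def2-SVP, in electronic energy in the gas phase, raises the barrier, counted from the reactant at its lowest located minimum, by 1.9 kcal/mol.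

One basis set remains, in ωB97X-D/6-311+G(d,p). Here we have an 11.6 kcal/mol barrier above the reactant at its lowest located minimum, in electronic energy at ωB97X-D/6-311+G(d,p)//B3LYP-D3(BJ)/def2-SVP in the gas phase. Its partner is a reaction energy of -21.7 kcal/mol between the reactant and the product, each at its lowest located minimum, in electronic energy at ωB97X-D/6-311+G(d,p)//B3LYP-D3(BJ)/def2-SVP in the gas phase. Going from B3LYP-D3(BJ)/def2-SVP to ωB97X-D/6-311+G(d,p)//B3LYP-D3(BJ)/def2-SVP, in electronic energy in the gas phase, raises the barrier, counted from the reactant at its lowest located minimum, by 1.1 kcal/mol.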